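What sits on the reacting atoms? Start with the step as drawn: `C1CC(/[CH:9]=[CH:5]/[CH2:4][B:8]2OCCO2)C1>>C1CC([C@H:9]([CH:5]=[CH2:4])[B:8]2OCCO2)C1`. On the left, B8 stands on the methylene end C4 and carries two ring oxygens. C9 bears the cyclobutyl ring and is double-bonded to C5. On the right, B8 stands on C9, next to that same cyclobutyl ring, and C5 and C4 make up a vinyl end. So B8-C9 forms and B8-C4 breaks. C4-C5 rises to a double bond, and C5-C9 drops to a single bond.

The step drawn here, read from left to right, is a 1,3-borotropic shift of an allylboron compound.

What could be said of the cost from the structures alone? The forecaster reasoned that the oxygen lone pairs would feed the empty orbital on boron. It expected a poorer acceptor and a less favourable transition state. The forecaster thought the cyclobutyl group would give slight help at C9. And what of the two ends? The forecaster argued that losing alkene substitution would cost energy. It expected the crowded secondary carbon-boron bond to pay back little of that, and it concluded that the branched product should lie above the linear reactant.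

So how high is the climb, and counted from where? One convention has to be fixed first: the level is ωB97M-V/def2-TZVP//B3LYP-D3(BJ)/def2-SVP in the gas phase and the energies are given in electronic energy, unless something else is named; a barrier is counted from the reactant at its lowest located minimum. For this saddle point the calculation gives a 40.5 kcal/mol barrier in electronic energy above the reactant at its lowest located minimum at ωB97M-V/def2-TZVP//B3LYP-D3(BJ)/def2-SVP in the gas phase. As to the climb, the blind forecast of 33.0 kcal/mol for the barrier in electronic energy above the reactant at its lowest located minimum at ωB97M-V/def2-TZVP//B3LYP-D3(BJ)/def2-SVP in the gas phase was 7.5 kcal/mol too low.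

How much does that number depend on the method? The barrier in electronic energy above the reactant at its lowest located minimum in the gas phase, always with the saddle point and the minima on both sides as optimised at B3LYP-D3(BJ)/def2-SVP, comes to 41.7 kcal/mol at B3LYP-D3(BJ)/def2-SVP, 38.7 kcal/mol at M06-2X/6-311+G(d,p), 39.2 kcal/mol at ωB97X-D/def2-SVP and 40.5 kcal/mol at ωB97M-V/def2-TZVP. What does each change do against the geometry's own method? Going from B3LYP-D3(BJ)/def2-SVP to M06-2X/6-311+G(d,p)//B3LYP-D3(BJ)/def2-SVP, in electronic energy in the gas phase, lowers the barrier, counted from the reactant at its lowest located minimum, by 3.0 kcal/mol. In the second comparison, going from B3LYP-D3(BJ)/def2-SVP to ωB97X-D/def2-SVP//B3LYP-D3(BJ)/def2-SVP, in electronic energy in the gas phase, lowers the barrier, counted from the reactant at its lowest located minimum, by 2.5 kcal/mol.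

Where does the step lead? The path ends with a reaction energy of 2.0 kcal/mol in electronic energy between the minima at the two ends of the path at ωB97M-V/def2-TZVP//B3LYP-D3(BJ)/def2-SVP in the gas phase. The same path carries a reaction energy of 2.4 kcal/mol in electronic energy between the minima at the two ends of the path at B3LYP-D3(BJ)/def2-SVP in the gas phase. The separated species show a reaction energy of 2.0 kcal/mol in electronic energy between the separate, relaxed molecules of the two sides at ωB97M-V/def2-TZVP//B3LYP-D3(BJ)/def2-SVP in the gas phase. The blind forecast of 3.0 kcal/mol for the reaction energy in electronic energy between the separate, relaxed molecules of the two sides at ωB97M-V/def2-TZVP//B3LYP-D3(BJ)/def2-SVP in the gas phase was 1.0 kcal/mol too high, which counts as a hit.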